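`C[C:8](=[O:5])[C@H:9](C1CCC1)[SiH3:6]`

C8 of the ketone `C[C:8](=[O:5])[C@H:9](C1CCC1)[SiH3:6]` carries a methyl group and a double bond to O5. Its neighbour C9 carries a hydrogen, a cyclobutyl group and the silyl group around Si6. The reaction as drawn is `C[C:8](=[O:5])[C@H:9](C1CCC1)[SiH3:6]>>C/[C:8]([O:5][SiH3:6])=[CH:9]/C1CCC1`. The step drawn here, read from left to right, is a 1,3-shift of a silyl group from carbon to oxygen. Si6-O5 forms and Si6-C9 breaks. C8-O5 drops to a single bond and C9-C8 rises to a double bond. The methyl group stays on C8 and the cyclobutyl group stays on C9 in the product `C/C(=C/C1CCC1)O[SiH3]`.

The forecaster reasoned that silicon would readily expand its coordination. It expected O5 to begin bonding to Si6 while Si6-C9 was still largely intact. The carbon-silicon bond should then let go as the pi system reorganised. The forecaster concluded that Si6-O5 would change before Si6-C9, and it pictured one continuous stage with no intermediate. The forecaster reasoned that the strength of the new silicon-oxygen bond would make the step downhill and would pull the transition state toward the reactant side. It judged that the cyclic geometry and the breaking of a whole silicon-carbon bond would keep the transition state midway, so it concluded that the transition state would be central. The forecaster thought that the shift would require distortion, and it guessed a barrier from that.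

The path can now be followed from the reactant end. Unless something else is named, an energy here is an electronic energy at B3LYP-D3(BJ)/def2-SVP in the gas phase, and a barrier is counted from the minimum at the reactant end of the path. The bond orders are of Wiberg's kind, in the IAO basis. The atoms to watch are Si6, O5 and C9. 2% into the stretch of the path in which the bonds change, the electronic energy at B3LYP-D3(BJ)/def2-SVP in the gas phase stands at 10.0 kcal/mol above the minimum at the reactant end of the path; Si6-O5 is 2.48 Å long (bond order 0.08), Si6-C9 is 1.94 Å long (0.83). Where does the transition state lie? The transition state lies at 54% of the stretch of the path in which the bonds change. Si6-O5 and Si6-C9 are again the bonds to read. 54% into the stretch of the path in which the bonds change, the electronic energy at B3LYP-D3(BJ)/def2-SVP in the gas phase stands at 34.3 kcal/mol above the minimum at the reactant end of the path; Si6-O5 is 1.91 Å long (bond order 0.45), Si6-C9 is 2.27 Å long (0.40). Do Si6-O5 and Si6-C9 change together or one after the other? Si6-O5 reaches half of its change at 50% of the stretch of the path in which the bonds change, and Si6-C9 reaches half of its change at 51% of that stretch. The blind forecast that Si6-O5 would change before Si6-C9 along the path stays open: the calculation does not settle it. Now the form of the path. The forecast that the path would run in one stage holds: the path has a single stage. As for the place of the transition state on it, the blind forecast that the transition state would be central holds: the two forming and breaking bonds have made 55% of their change in bond order at the transition state, on average: by that measure (under 40% early, over 60% late) it is central; where it lies on the way, in per cent of the stretch, is another measure.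

How high is the climb? The calculation gives a barrier in electronic energy above the minimum at the reactant end of the path at ωB97M-V/def2-TZVP//B3LYP-D3(BJ)/def2-SVP in the gas phase that comes to 30.4 kcal/mol. The path itself has a barrier in electronic energy above the minimum at the reactant end of the path at B3LYP-D3(BJ)/def2-SVP in the gas phase that comes to 34.3 kcal/mol. The blind forecast of 31.0 kcal/mol for the barrier in electronic energy above the minimum at the reactant end of the path at B3LYP-D3(BJ)/def2-SVP in the gas phase lies 3.3 kcal/mol under the calculated value. At 54% of the stretch of the path in which the bonds change the path is not yet at its end: the energy there lies 40.0 kcal/mol above the minimum at the product end of the path. The step has a reaction energy of -5.7 kcal/mol in electronic energy between the minima at the two ends of the path at B3LYP-D3(BJ)/def2-SVP in the gas phase.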